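In `C/[N:4]=[C:7](\C1CC1)[CH-:9][N+:8]#[C:2]c1ccc(Br)cc1>>C[n:4]1[c:7](C2CC2)[cH:9][n:8][c:2]1-c1ccc(Br)cc1`, one bond has to be made, C2-N4, and none has to be broken outright. N4 carries the methyl group, C7 the cyclopropyl group and C2 the bromophenyl ring, while C9 bears the formal negative charge and N8 the formal positive one. The atoms N4, C7, C9, N8 and C2 form an open chain, and the new bond C2-N4 closes it on itself. The product is neutral and holds a five-membered ring. In a drawing of that ring with localised bonds, C7-N4 drops to a single bond, C9-C7 rises to a double bond and C2-N8 drops to a double bond. The step drawn here, read from left to right, is a ring closure of a C-imidoyl nitrile ylide to an imidazole.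

How high is the barrier of this closure? And how does the number quoted for one and the same saddle point depend on the kind of energy and on the level of theory? The setting, unless another is named: electronic energy, ωB97M-V/def2-TZVP//B3LYP-D3(BJ)/def2-SVP, the gas phase, with a barrier measured from the reactant at its lowest located minimum. The calculation finds a barrier that comes to 2.9 kcal/mol above the reactant at its lowest located minimum, in electronic energy at ωB97M-V/def2-TZVP//B3LYP-D3(BJ)/def2-SVP in the gas phase.

Zero-point energy is the first term to enter, and the closure then shows a barrier that comes to 2.5 kcal/mol above the reactant at its lowest located minimum, in electronic energy with zero-point energy at ωB97M-V/def2-TZVP//B3LYP-D3(BJ)/def2-SVP in the gas phase. Passing to enthalpy, the saddle point stands at a barrier that comes to 2.1 kcal/mol above the reactant at its lowest located minimum, in enthalpy at ωB97M-V/def2-TZVP//B3LYP-D3(BJ)/def2-SVP in the gas phase. The next kind of energy brings a barrier that comes to 2.7 kcal/mol above the reactant at its lowest located minimum, in free energy (harmonic, 1 atm) at ωB97M-V/def2-TZVP//B3LYP-D3(BJ)/def2-SVP in the gas phase. In the treatment of low modes after Grimme, each vibration's entropy lies between that of a harmonic oscillator and that of a free rotor, the softer the vibration, the closer to the rotor, while zero-point energy and enthalpy stay harmonic. That treatment yields a barrier that comes to 2.7 kcal/mol above the reactant at its lowest located minimum, in free energy (low modes after Grimme, 1 atm) at ωB97M-V/def2-TZVP//B3LYP-D3(BJ)/def2-SVP in the gas phase. The other standard state gives a barrier that comes to 2.7 kcal/mol above the reactant at its lowest located minimum, in free energy (harmonic, 1 M) at ωB97M-V/def2-TZVP//B3LYP-D3(BJ)/def2-SVP in the gas phase. Combined with the low-mode treatment, it gives a barrier that comes to 2.7 kcal/mol above the reactant at its lowest located minimum, in free energy (low modes after Grimme, 1 M) at ωB97M-V/def2-TZVP//B3LYP-D3(BJ)/def2-SVP in the gas phase.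

What remains is the level of theory. On the geometries optimised at B3LYP-D3(BJ)/def2-SVP, the saddle point's and those of the minima on both sides, the barrier in electronic energy above the reactant at its lowest located minimum in the gas phase comes to 1.6 kcal/mol at B3LYP-D3(BJ)/def2-SVP, 1.9 kcal/mol at B3LYP-D3(BJ)/def2-TZVP, 1.1 kcal/mol at PBE0-D3(BJ)/def2-SVP, 2.4 kcal/mol at ωB97X-D/def2-SVP and 2.9 kcal/mol at ωB97M-V/def2-TZVP. Each of these can also be set against the level of the geometry itself. For the larger basis, in electronic energy in the gas phase, the change from B3LYP-D3(BJ)/def2-SVP to B3LYP-D3(BJ)/def2-TZVP//B3LYP-D3(BJ)/def2-SVP moves the barrier, counted from the reactant at its lowest located minimum, by 0.3 kcal/mol: the two values count as about the same. For the next functional, in electronic energy in the gas phase, the change from B3LYP-D3(BJ)/def2-SVP to PBE0-D3(BJ)/def2-SVP//B3LYP-D3(BJ)/def2-SVP moves the barrier, counted from the reactant at its lowest located minimum, by 0.5 kcal/mol: the two values count as about the same. For the last comparison, in electronic energy in the gas phase, the change from B3LYP-D3(BJ)/def2-SVP to ωB97X-D/def2-SVP//B3LYP-D3(BJ)/def2-SVP moves the barrier, counted from the reactant at its lowest located minimum, by 0.8 kcal/mol: the two values count as about the same.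

Beyond the saddle point the path leads to the imidazole. The step has a -61.9 kcal/mol reaction energy between the minima at the two ends of the path, in electronic energy at B3LYP-D3(BJ)/def2-SVP in the gas phase. It also shows a -68.6 kcal/mol reaction energy between the minima at the two ends of the path, in electronic energy at ωB97M-V/def2-TZVP//B3LYP-D3(BJ)/def2-SVP in the gas phase.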